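Let us put the two partners on the board: `Fc1ccc([N:2]=[N+:1]=[N-:5])cc1` and `C/[CH:6]=[CH:4]\CC#N`. On the azide, N2 carries the fluorophenyl ring, N1 is the central nitrogen and N5 stands at the open end. On the alkene, C6 carries a methyl group and C4 carries a cyanomethyl group, and the two substituents stand cis across the double bond. Each end of the azide can meet either alkene carbon, and that gives us a fork.

We draw path 1 as `Fc1ccc([N:2]=[N+:1]=[N-:5])cc1.C/[CH:6]=[CH:4]\CC#N>>C[C@@H:6]1[N:2](c2ccc(F)cc2)[N:1]=[N:5][C@@H:4]1CC#N`. Here N2-C6 forms and N5-C4 forms. We draw path 2 as `Fc1ccc([N:2]=[N+:1]=[N-:5])cc1.C/[CH:6]=[CH:4]\CC#N>>C[C@H:6]1[N:5]=[N:1][N:2](c2ccc(F)cc2)[C@H:4]1CC#N`. Here N2-C4 forms and N5-C6 forms. On both paths two new bonds close a ring of five atoms, C4-C6 drops to a single bond and N2-N1 drops to a single bond. The two paths differ in which alkene carbon ends up joined to the aryl-bearing nitrogen.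

What should we look for from the structures alone? The forecaster mistook N5 for the nucleophilic end of the azide and N2 for the electrophilic end, whereas in an azide the substituted nitrogen is the nucleophilic end and the terminal nitrogen the electrophilic one. The forecaster expected that the methyl group would push electron density toward C4. The forecaster thought that the cyano group would make C4 the more electrophilic carbon of the pair, which is probably mistaken, as its inductive pull should polarise the π bond toward C4 and leave C6 the more electrophilic. On the forecaster's premises, N5 should then seek C4, and N2 should seek C6. The forecaster argued that the aryl-bearing nitrogen would do better beside the smaller methyl group than beside the cyanomethyl group. The forecaster expected that path 1 would have the lower barrier, and it guessed a figure for the gap between the two barriers.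

Unless the sentence names something else, read every energy as electronic energy at ωB97M-V/def2-TZVP on geometries from B3LYP-D3(BJ)/def2-SVP in the gas phase and every barrier as measured from the separated molecules. The blind forecast that path 1 would have the lower barrier holds: the barrier in electronic energy above the separated molecules at ωB97M-V/def2-TZVP//B3LYP-D3(BJ)/def2-SVP in the gas phase on path 1, 17.3 kcal/mol, is lower than that on path 2, 19.0 kcal/mol. As for the size of the separation, the blind forecast of 1.5 kcal/mol for the gap by which path 1 would lie below the other, both barriers taken in electronic energy above the separated molecules at ωB97M-V/def2-TZVP//B3LYP-D3(BJ)/def2-SVP in the gas phase, came out 0.2 kcal/mol too small, which counts as a hit. In the calculation, path 1 is favoured over path 2, of the paths computed, and the barrier in electronic energy above the separated molecules at ωB97M-V/def2-TZVP//B3LYP-D3(BJ)/def2-SVP in the gas phase of path 1 lies 1.7 kcal/mol below that of path 2.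

We now walk each path up to its transition state, where the reacting atoms form a ring of five on both sides. The bond orders are of Wiberg's kind, in the IAO basis and the charges are IAO charges, at B3LYP-D3(BJ)/def2-SVP. We start with the new bonds of the first orientation: N2-C6 has covered 33% of the way to its product bond order at the transition state of path 1, and N5-C4 has covered 39% of the way to its product bond order. Then the other pair: N2-C4 has covered 32% of the way to its product bond order at the transition state of path 2, and N5-C6 has covered 40% of the way to its product bond order. For the position of these saddle points along the way, the transition state is early in both paths.

The azide nitrogens come next on the board: the two paths are about the same in the charge on N2 and the charge on N5, all at the transition state. We turn to the alkene carbons. The optimised structure of the first orientation carries -0.09 e on C6 at the transition state of path 1 and -0.15 e on C4. Across the fork, the pair carries -0.10 e on C4 at the transition state of path 2 and -0.12 e on C6.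

Turning to the ring products, the reaction energy in electronic energy between the separate, relaxed molecules of the two sides at ωB97M-V/def2-TZVP//B3LYP-D3(BJ)/def2-SVP in the gas phase on path 2, -31.7 kcal/mol, and that on path 1, -32.3 kcal/mol, are about the same. The final entry on our board is a second pair of barriers: the barrier in electronic energy above the separated molecules at B3LYP-D3(BJ)/def2-SVP in the gas phase on path 1, 10.7 kcal/mol, is lower than that on path 2, 12.3 kcal/mol.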